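The forecaster's first thought on seeing the structures would go to what the two sides of the arrow have in common. Those two sides are `CC(C)(C)[C:9](=[O:2])[SiH3:4]>>CC(C)(C)[C:9][O:2][SiH3:4]`. As drawn, from left to right, this step is a 1,2-shift of silicon from carbon to oxygen in an acylsilane. Both sides hold the same atoms. On the left, C9 carries the tert-butyl group, a double bond to O2 and a single bond to Si4. On the right, C9 is bonded to the tert-butyl group and to O2 alone, and Si4 is bonded to O2. Si4-O2 forms, Si4-C9 breaks, and C9-O2 drops to a single bond.

The forecaster reasoned that nothing left and nothing entered in this step. It concluded that the transition state had to be a bridged arrangement with silicon partly bonded to both C9 and O2. Silicon should migrate well because it could expand its coordination. The forecaster argued that the silicon-oxygen bond gained would be much stronger than the silicon-carbon bond lost. The forecaster thought that this gain was paid for by turning a carbonyl into a carbene. It reasoned that oxygen lone-pair donation into the empty carbon orbital would stabilise that carbene, but it judged that a carbene would still be a high-energy intermediate. The forecaster concluded that the step would be clearly endothermic. It reasoned that an endothermic step should have a transition state resembling the product. The forecaster inferred that the transition state would be late. Si4-C9 should stand well past a normal single bond, and Si4-O2 should stand well on the way to its final length. The forecaster thought that silyl shifts of this type were thermally accessible only on heating. The forecaster reasoned that the barrier should follow from that need for heat and from the tight bridged geometry.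

What follows is electronic energy with zero-point energy at ωB97M-V/def2-TZVP on geometries from B3LYP-D3(BJ)/def2-SVP in the gas phase wherever nothing else is named, with each barrier counted from the minimum at the reactant end of the path. The path has a single stage. The step as a whole comes to a 28.4 kcal/mol reaction energy in electronic energy with zero-point energy between the minima at the two ends of the path at ωB97M-V/def2-TZVP//B3LYP-D3(BJ)/def2-SVP in the gas phase. The calculation gives a barrier of 29.6 kcal/mol in electronic energy with zero-point energy above the minimum at the reactant end of the path at ωB97M-V/def2-TZVP//B3LYP-D3(BJ)/def2-SVP in the gas phase. The blind forecast of 30.0 kcal/mol for the barrier in electronic energy with zero-point energy above the minimum at the reactant end of the path at ωB97M-V/def2-TZVP//B3LYP-D3(BJ)/def2-SVP in the gas phase was 0.4 kcal/mol too high, which counts as a hit.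

The geometry comes next, beginning with the bond that breaks. The optimised reactant has an Si4-C9 distance of 1.95 Å at the reactant end of the path. The optimised saddle structure has an Si4-C9 distance of 2.10 Å at the transition state. The forecast of 2.25 Å for Si4-C9 was 0.15 Å too long, which counts as a hit. The new bond to oxygen comes next, and the product holds an Si4-O2 distance of 1.73 Å at the product end of the path. Computed for the saddle structure, the same contact is an Si4-O2 distance of 1.80 Å at the transition state. The forecast of 1.95 Å for Si4-O2 was 0.15 Å too long, which counts as a hit.

Where the transition state stands between the two ends is a question for the electronic structure, and charges are IAO charges and bond orders are Wiberg bond orders in the IAO basis, at B3LYP-D3(BJ)/def2-SVP. Across the three reacting atoms, the calculation shows a charge of 0.53 e on Si4 at the reactant end of the path, a charge of 0.15 e on C9 and a charge of -0.37 e on O2. The same three atoms then carry a charge of 0.81 e on Si4 at the transition state, a charge of 0.05 e on C9 and a charge of -0.47 e on O2. The bonds themselves appear as Si4-O2 with a bond order of 0.49, Si4-C9 with a bond order of 0.43 and C9-O2 with a bond order of 1.56. Measured along the path, Si4-O2 stands at 70% of its change in bond order, and Si4-C9 stands at 58% of its change in bond order. On average the two forming and breaking bonds stand at 64% of their change in bond order. The blind forecast that the transition state would be late holds: the transition state is late.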